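`[H]/N=N/C(N)[C-:1]=[NH2+:6].[H][H]`

Question: how high is the barrier for the addition of dihydrogen to the carbon C1 of `[H]/N=N/C(N)[C-]=[NH2+]`, and how does the number move when the level of theory is changed on the same set of optimised structures?

Answer. Start from the drawn structures, `[H]/N=N/C(N)[C-:1]=[NH2+:6].[H][H]>>[H]/N=N/C(N)[CH2:1][NH2:6]`. C1 carries a formal negative charge and has two neighbours. One neighbour is N6, drawn with a double bond to C1, two hydrogens and a formal positive charge. The other neighbour is a carbon that bears an amino group and a diazenyl group. The second molecule, `[H][H]`, consists of Ha and Hb alone. In the product `[H]/N=N/C(N)[CH2:1][NH2:6]` both hydrogens sit on C1, and N6 is a neutral amino nitrogen. Three changes can therefore be read off. C1-Ha forms. C1-Hb forms. Ha-Hb breaks. In addition, C1-N6 drops to a single bond. At the saddle point the reacting atoms C1, Ha and Hb form a ring of three atoms.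

What does this step cost, and which number does each level give? The convention comes ahead of the numbers: what follows is electronic energy at B3LYP-D3(BJ)/def2-SVP in the gas phase wherever nothing else is named, with each barrier counted from the separated molecules.

The calculation gives a barrier in electronic energy above the separated molecules at B3LYP-D3(BJ)/def2-SVP in the gas phase that comes to 15.7 kcal/mol. Next, the calculation gives a barrier in electronic energy above the separated molecules at B3LYP/def2-SVP//B3LYP-D3(BJ)/def2-SVP in the gas phase that comes to 17.8 kcal/mol. Next in the series, the calculation gives a barrier in electronic energy above the separated molecules at M06-2X/def2-TZVP//B3LYP-D3(BJ)/def2-SVP in the gas phase that comes to 24.4 kcal/mol. After that, the calculation yields a barrier in electronic energy above the separated molecules at ωB97M-V/def2-TZVP//B3LYP-D3(BJ)/def2-SVP in the gas phase that comes to 23.1 kcal/mol.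

How does each number stand against that of the geometry's own level? According to the calculation, going from B3LYP-D3(BJ)/def2-SVP to B3LYP/def2-SVP//B3LYP-D3(BJ)/def2-SVP, in electronic energy in the gas phase, raises the barrier, counted from the separated molecules, by 2.1 kcal/mol. Likewise, going from B3LYP-D3(BJ)/def2-SVP to M06-2X/def2-TZVP//B3LYP-D3(BJ)/def2-SVP, in electronic energy in the gas phase, raises the barrier, counted from the separated molecules, by 8.7 kcal/mol. Finally, going from B3LYP-D3(BJ)/def2-SVP to ωB97M-V/def2-TZVP//B3LYP-D3(BJ)/def2-SVP, in electronic energy in the gas phase, raises the barrier, counted from the separated molecules, by 7.4 kcal/mol.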